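I start at the reactant end of the path. The reaction as drawn is `Cc1ncc[c:3](=[O:7])[nH:5]1.[OH2:4]>>Cc1ncc[c:3]([OH:7])[n:5]1.[OH2:4]`. As drawn, from left to right, this step is a tautomerisation by a 1,3-proton shift over one relay molecule.

At this end every bond stands as drawn on the left. The ring has six atoms, two of them nitrogen. A methyl group is on the ring carbon between the two nitrogens. N5 is one of those nitrogens, and it carries H5. C3 is its neighbour in the ring. C3 carries O7, an oxygen drawn with a double bond to the ring carbon. The partner is one water molecule, `[OH2:4]`. Its oxygen is O4, and one of its hydrogens is H4.

Now the right side. The former H4 is on O7. The former H5 is on O4. N5 carries no hydrogen. I read off the bonds. Two bonds form: H5-O4 and O7-H4. Two bonds break: H5-N5 and O4-H4. C3-O7 drops to a single bond. So H5 moves from N5 to O4, and H4 moves from O4 to O7. O4 gives one hydrogen and takes one, so the partner on the right is water again.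

Two things stay open for me: the place of the transition state, and the way these bonds change relative to each other.

For the numbers ahead, energies are given in electronic energy at B3LYP-D3(BJ)/ma-def2-SVP (with p functions on hydrogen) in a conductor-like polarizable continuum model of water and a barrier is counted from the complex of the two partners, unless something else is named; the geometries were optimised in that medium too. For the bonds, by bond order is meant the Wiberg bond order in the IAO basis, by charge the IAO charge.

I watch H5 between N5 and O4, and H4 between O4 and O7. 5% of the way along the stretch of the path in which the bonds change, the electronic energy at B3LYP-D3(BJ)/ma-def2-SVP (with p functions on hydrogen) in a conductor-like polarizable continuum model of water lies 1.6 kcal/mol above the complex of the two partners; H5-O4 measures 1.74 Å (bond order 0.10), O7-H4 measures 1.68 Å (0.13), H5-N5 measures 1.04 Å (0.78), O4-H4 measures 0.99 Å (0.74).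

Now I look at the same two hydrogens again, with O7 in view. 52% of the way along that stretch, the energy lies at 16.2 kcal/mol; H5-O4 measures 1.19 Å (bond order 0.44), O7-H4 measures 1.33 Å (0.34), H5-N5 measures 1.33 Å (0.44), O4-H4 measures 1.13 Å (0.53). At 52% of that stretch the path is not yet at its end: the energy there lies 9.9 kcal/mol above the minimum at the product end of the path. The calculation gives a reaction energy of 6.3 kcal/mol in electronic energy between the minima at the two ends of the path at B3LYP-D3(BJ)/ma-def2-SVP (with p functions on hydrogen) in a conductor-like polarizable continuum model of water.

How high is the climb? I take from the calculation a barrier that comes to 16.4 kcal/mol in electronic energy above the complex of the two partners at B3LYP-D3(BJ)/ma-def2-SVP (with p functions on hydrogen) in a conductor-like polarizable continuum model of water. Beside it stands a barrier that comes to 17.4 kcal/mol in electronic energy above the complex of the two partners at ωB97M-V/def2-TZVP//B3LYP-D3(BJ)/ma-def2-SVP (with p functions on hydrogen) in a conductor-like polarizable continuum model of water.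

Where does the transition state lie? The transition state lies at 54% of the stretch of the path in which the bonds change.

How far have the four bonds come there? At the transition state the four forming and breaking bonds stand, on average, at 52% of their change in bond order; under 40% counts as early and over 60% as late, so it is central; the per cent of the stretch measures something else, the place on the way.

What of H5, between N5 and O4? H5-N5 is half changed at 50% of the stretch of the path in which the bonds change, and H5-O4 is half changed at 50% of that stretch.

Now H4, between O4 and O7. Do O7-H4 and O4-H4 change together, or one after the other? Along the path O7-H4 and O4-H4 change together.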